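Bonds to sort out in `CO[C:1]1=[C:9](OC)[C@@H:7](c2ccoc2)[C:6]1=O>>CO[C:1](/[C:9](OC)=[CH:7]/c1ccoc1)=[C:6]=O`: C6-C7 is the one bond that has to break, and no bond forms between atoms that were apart. The ring as drawn has four atoms, C1, C9, C7 and C6, with the carbonyl oxygen on C6, a methoxy group on each of C1 and C9, and a furan ring on C7. C1-C9 drops to a single bond. C9-C7 rises to a double bond, and C6-C1 rises to a double bond as well. As drawn, from left to right, this step is an electrocyclic ring opening of a cyclobutenone to a vinylketene.

My structures for the saddle point and the minima on both sides come from optimisation at B3LYP-D3(BJ)/def2-SVP, and every other level here is a single point on those structures. Two things to pin down. How high is the barrier to opening this ring at the level of the optimisation? How far does that number differ from level to level, and what does the reaction energy come to at each?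

What follows is electronic energy at B3LYP-D3(BJ)/def2-SVP in the gas phase wherever nothing else is named, with each barrier counted from the minimum at the reactant end of the path. Opening the ring takes a barrier of 21.9 kcal/mol at B3LYP-D3(BJ)/def2-SVP in the gas phase, in electronic energy, above the minimum at the reactant end of the path. Across the whole step, the calculation has a 12.6 kcal/mol reaction energy at B3LYP-D3(BJ)/def2-SVP in the gas phase, in electronic energy, between the minima at the two ends of the path.

Now the single points, beginning with a swap of basis set. This one carries a barrier of 21.5 kcal/mol at B3LYP-D3(BJ)/6-31G(d)//B3LYP-D3(BJ)/def2-SVP in the gas phase, in electronic energy, above the minimum at the reactant end of the path. For the two ends of the step it has a 13.2 kcal/mol reaction energy at B3LYP-D3(BJ)/6-31G(d)//B3LYP-D3(BJ)/def2-SVP in the gas phase, in electronic energy, between the minima at the two ends of the path. Going from B3LYP-D3(BJ)/def2-SVP to B3LYP-D3(BJ)/6-31G(d)//B3LYP-D3(BJ)/def2-SVP, in electronic energy in the gas phase, moves the barrier, counted from the minimum at the reactant end of the path, by 0.4 kcal/mol, which counts as about the same.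

Staying on that basis set, the next single point has a barrier of 22.4 kcal/mol at B3LYP/6-31G(d)//B3LYP-D3(BJ)/def2-SVP in the gas phase, in electronic energy, above the minimum at the reactant end of the path. Its figure for the whole step is a 13.8 kcal/mol reaction energy at B3LYP/6-31G(d)//B3LYP-D3(BJ)/def2-SVP in the gas phase, in electronic energy, between the minima at the two ends of the path. Going from B3LYP-D3(BJ)/def2-SVP to B3LYP/6-31G(d)//B3LYP-D3(BJ)/def2-SVP, in electronic energy in the gas phase, moves the barrier, counted from the minimum at the reactant end of the path, by 0.5 kcal/mol, which counts as about the same.

The last level on that basis set brings a barrier of 26.8 kcal/mol at M06-2X/6-31G(d)//B3LYP-D3(BJ)/def2-SVP in the gas phase, in electronic energy, above the minimum at the reactant end of the path. Beside it stands a 15.6 kcal/mol reaction energy at M06-2X/6-31G(d)//B3LYP-D3(BJ)/def2-SVP in the gas phase, in electronic energy, between the minima at the two ends of the path. In numbers, going from B3LYP-D3(BJ)/def2-SVP to M06-2X/6-31G(d)//B3LYP-D3(BJ)/def2-SVP, in electronic energy in the gas phase, raises the barrier, counted from the minimum at the reactant end of the path, by 4.9 kcal/mol.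

Back on the basis set of the optimisation, one single point comes out with a barrier of 26.0 kcal/mol at PBE0-D3(BJ)/def2-SVP//B3LYP-D3(BJ)/def2-SVP in the gas phase, in electronic energy, above the minimum at the reactant end of the path. The ends of the path there are separated by an 18.6 kcal/mol reaction energy at PBE0-D3(BJ)/def2-SVP//B3LYP-D3(BJ)/def2-SVP in the gas phase, in electronic energy, between the minima at the two ends of the path. Going from B3LYP-D3(BJ)/def2-SVP to PBE0-D3(BJ)/def2-SVP//B3LYP-D3(BJ)/def2-SVP, in electronic energy in the gas phase, raises the barrier, counted from the minimum at the reactant end of the path, by 4.1 kcal/mol.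

The final single point, on that same basis set, is computed with a barrier of 29.3 kcal/mol at ωB97X-D/def2-SVP//B3LYP-D3(BJ)/def2-SVP in the gas phase, in electronic energy, above the minimum at the reactant end of the path. For the whole step it has a 19.2 kcal/mol reaction energy at ωB97X-D/def2-SVP//B3LYP-D3(BJ)/def2-SVP in the gas phase, in electronic energy, between the minima at the two ends of the path. Going from B3LYP-D3(BJ)/def2-SVP to ωB97X-D/def2-SVP//B3LYP-D3(BJ)/def2-SVP, in electronic energy in the gas phase, raises the barrier, counted from the minimum at the reactant end of the path, by 7.4 kcal/mol.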